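Question: how does the ethynyl group of `C#C/C(N)=N/N` move from carbon to nitrogen, where does the transition state lie, and how high is the barrier?

Start with the drawn structures. In the labelled reactant `C#[C:4]/[C:9](=[N:8]/N)[NH2:1]`, C9 carries three things: the ethynyl group through C4, the amino nitrogen N1, and a double bond to N8. N8 in turn carries a terminal amino group. In the product `C#[C:4][N:8](N)[C-:9]=[NH2+:1]` the ethynyl group sits on N8, C9 is drawn with a negative formal charge, and N1 is drawn with a positive one. Reading one structure against the other, N8-C4 forms and C9-C4 breaks. C9-N8 drops to a single bond, and C9-N1 rises to a double bond. The atoms C4, C9 and N8 make up a three-membered ring at the transition state, and N1 stands outside it.

What would one expect from the structures alone? The forecaster pictured a shift of the ethynyl group through a bridged arrangement over the bond between carbon and nitrogen. It reasoned that the ethynyl group could bind sideways to both ends at once, and that its carbon should bear negative charge well. The forecaster argued that the product, with its formally anionic carbon, should cost energy, since a strong bond between carbons would be given up for a weaker one to nitrogen. The barrier was therefore expected to be high. The forecaster reasoned that a step of this kind should have a late transition state. It thought that the migrating group would lean toward the accepting nitrogen first, so that bond making should run ahead of bond breaking. The forecaster assumed a single saddle with no intermediate shelf, so one stage was expected.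

Now follow the path. Two conventions come first: barriers are counted from the minimum at the reactant end of the path; unless something else is named they are given in electronic energy, in the gas phase, at B3LYP-D3(BJ)/def2-SVP, and the bond orders are of Wiberg's kind, in the IAO basis.

Look first at how close C4 stands to N8 while it is still held by C9: at 24% of the stretch of the path in which the bonds change the electronic energy at B3LYP-D3(BJ)/def2-SVP in the gas phase is 66.7 kcal/mol above the minimum at the reactant end of the path, with N8-C4 at 1.73 Å (bond order 0.41), C9-C4 at 1.44 Å (1.06). Where is the top of the path? The calculation places it as follows: the transition state lies at 50% of the stretch of the path in which the bonds change. On the position of the saddle point, the blind forecast that the transition state would be late does not hold: judged by how far the bond changes have come, the transition state is central.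

The height of that top is the next question. The path itself shows a barrier in electronic energy above the minimum at the reactant end of the path at B3LYP-D3(BJ)/def2-SVP in the gas phase that comes to 73.2 kcal/mol. Beside it, the single-point refinement yields a barrier in electronic energy above the minimum at the reactant end of the path at ωB97M-V/def2-TZVP//B3LYP-D3(BJ)/def2-SVP in the gas phase that comes to 76.3 kcal/mol. The blind forecast of 55.0 kcal/mol for the barrier in electronic energy above the minimum at the reactant end of the path at B3LYP-D3(BJ)/def2-SVP in the gas phase came out 18.2 kcal/mol too low.

Beyond the top, the thing to watch is the old link between C9 and the ethynyl carbon. Close to the product end, at 96% of the stretch of the path in which the bonds change the electronic energy at B3LYP-D3(BJ)/def2-SVP in the gas phase is 56.0 kcal/mol above the minimum at the reactant end of the path, with N8-C4 at 1.38 Å (bond order 1.08), C9-C4 at 2.05 Å (0.10).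

Do the two bonds change in sequence? Turning to the sequence: the blind forecast that N8-C4 would change before C9-C4 along the path holds: along the path C9-C4 lags behind N8-C4. As for the shape of the path as a whole, the forecast that the path would run in one stage holds: along the path the bonds change in one stage.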